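The forecaster pictured one small molecule slipping into a carbon-oxygen single bond of the other in a single concerted insertion.

What must change can be read off the drawings. Partner A is `[C-:6]#[O+:7]`, which bears C6 and O7, and partner B is `[H]/N=[C:3](\[O:5]N)C(C)C`, which bears C3 and O5. In partner B, C3 bears an isopropyl group and a double bond to an imine nitrogen, and O5 bears an amino group. Two bonds form at C6, namely C6-C3 and C6-O5, and C3-O5 breaks. O5 thus moves from C3 to C6, and the product carries C6 between C3 and O5.

Which end attacks which? The forecaster reasoned that the lone pair and negative formal charge on C6 would make it the nucleophilic end. C3 was thought to be the electrophilic site for that attack. The imine double bond at C3 could accept electron density in the transition state. O5 should migrate from C3 to C6 in that same motion. The forecaster expected C6-C3 to be the more advanced partial bond and C6-O5 to be the longer of the two.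

How costly should this be? The forecaster argued that an insertion with no metal to hold partner A would be intrinsically costly. It reasoned that partner A would be a poor nucleophile toward a neutral carbon. It thought the triple bond would have to bend and lose much of its strength. The forecaster concluded that the transition state would lie in the central region of the path because bond breaking and both bond formations would all be partly done.

Now the structure at the top of the path. The calculation locates a saddle point with a single imaginary frequency of 483i cm-1. At the transition state C3, C6 and O5 form a three-membered ring, and C6-O7 lies outside it.

Start with the new carbon-carbon bond. The optimised structure has C6-C3 measuring 1.58 Å at the transition state, on the way to C6-C3 measuring 1.52 Å at the product end of the path. The blind forecast of 1.85 Å for C6-C3 at the transition state came out 0.27 Å too long.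

The second new bond comes next. This bond has C6-O5 measuring 2.03 Å, on the way to C6-O5 measuring 1.34 Å at the product end of the path. The blind forecast of 2.05 Å for C6-O5 at the transition state came out 0.02 Å too long, which counts as a hit.

The breaking bond has C3-O5 measuring 1.38 Å at the reactant end of the path and C3-O5 measuring 1.85 Å at the transition state. C6-O5 at the transition state, 2.03 Å, is longer than C3-O5, 1.85 Å.

How high is this point? Unless something else is named, an energy here is an electronic energy at ωB97M-V/def2-TZVP on geometries from B3LYP-D3(BJ)/def2-SVP in the gas phase, and a barrier is counted from the complex of the two partners. The calculation first offers a barrier of 50.8 kcal/mol in electronic energy above the separated molecules at B3LYP-D3(BJ)/def2-SVP in the gas phase. Next comes a barrier of 61.8 kcal/mol in electronic energy above the complex of the two partners at ωB97M-V/def2-TZVP//B3LYP-D3(BJ)/def2-SVP in the gas phase. The blind forecast of 44.0 kcal/mol for the barrier in electronic energy above the complex of the two partners at ωB97M-V/def2-TZVP//B3LYP-D3(BJ)/def2-SVP in the gas phase came out 17.8 kcal/mol too low.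

What does each partner pay at the saddle point? The electronic distortion energy of partner B at B3LYP-D3(BJ)/def2-SVP in the gas phase, 47.8 kcal/mol, is larger than that of partner A, 0.9 kcal/mol. The calculation adds an electronic interaction energy of 2.2 kcal/mol between the two distorted partners at the transition state at B3LYP-D3(BJ)/def2-SVP in the gas phase. The end of the path comes next, with a reaction energy in electronic energy between the minima at the two ends of the path at ωB97M-V/def2-TZVP//B3LYP-D3(BJ)/def2-SVP in the gas phase that comes to -10.5 kcal/mol.

The last question is where the saddle point lies along the path. By bond order is meant the Wiberg bond order in the IAO basis, by charge the IAO charge, at B3LYP-D3(BJ)/def2-SVP. Bond by bond, C6-C3 has made 85% of its change in bond order at the transition state, C3-O5 has made 64% of its change in bond order, and C6-O5 has made 30% of its change in bond order. Within partner A stands C6-O7 with a bond order of 2.16. As for the sequence, along the path C6-C3 changes before C6-O5, and along the path C6-O5 lags behind C3-O5. The path runs in two stages through a single transition state, with no minimum between them. On average the three forming and breaking bonds stand at 60% of their change in bond order at the transition state, with a synchronicity of 0.75 at the transition state. The blind forecast that the transition state would be central holds: the saddle point is central.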